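Both reactants, `N#C[C:5]1=[C:4](C#N)[C@@:8]2(C3OCCO3)[CH:2]=[CH:1][C@@H:9]1[CH2:7][CH2:11]2` and `N#C[C:5]1=[C:4](C#N)[C@:8]2(c3ccccc3)[CH:2]=[CH:1][C@H:9]1[CH2:7][CH2:11]2`, are bicycles built on one core. C4 and C5 form a double bond, and each carries a cyano group. C1 and C2 form a further double bond, and C7 and C11 make up a two-carbon bridge. The bridgeheads are C8 and C9. C9 carries a hydrogen, while C8 carries the group that varies: a 1,3-dioxolan-2-yl group in one member, a phenyl group in the other. For the 1,3-dioxolan-2-yl member the step is written `N#C[C:5]1=[C:4](C#N)[C@@:8]2(C3OCCO3)[CH:2]=[CH:1][C@@H:9]1[CH2:7][CH2:11]2>>N#C[c:5]1[c:4](C#N)[c:8](C2OCCO2)[cH:2][cH:1][cH:9]1.[CH2:7]=[CH2:11]`. The two bonds that break are C8-C11 and C9-C7. Ethylene leaves, and the six-membered ring left behind is a benzene ring with both cyano groups. The varied group stands directly on an atom that loses a bond.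

From the structures one would expect this position to matter, because C8 should pass from tetrahedral toward trigonal on the way to the transition state. The forecaster reasoned that a phenyl group could delocalize into the p orbital developing at C8. The forecaster argued that the saturated acetal carbon of the other group could not conjugate and that its inductive withdrawal would slightly disfavor that change at C8. The forecaster concluded that the phenyl member would have the lower barrier, and it guessed a figure for the gap.

What follows is electronic energy at ωB97M-V/def2-TZVP on geometries from B3LYP-D3(BJ)/def2-SVP in the gas phase wherever nothing else is named, with each barrier counted from the reactant at its lowest located minimum. The blind forecast that the phenyl member would have the lower barrier holds: the barrier in electronic energy above the reactant at its lowest located minimum at ωB97M-V/def2-TZVP//B3LYP-D3(BJ)/def2-SVP in the gas phase for the 1,3-dioxolan-2-yl member, 37.7 kcal/mol, is higher than that for the phenyl member, 35.0 kcal/mol. The blind forecast of 2.0 kcal/mol for the gap by which the phenyl member would lie below the other, both barriers taken in electronic energy above the reactant at its lowest located minimum at ωB97M-V/def2-TZVP//B3LYP-D3(BJ)/def2-SVP in the gas phase, came out 0.7 kcal/mol too small, which counts as a hit. With the 1,3-dioxolan-2-yl group on C8 in place of the phenyl group, the barrier in electronic energy above the reactant at its lowest located minimum at ωB97M-V/def2-TZVP//B3LYP-D3(BJ)/def2-SVP in the gas phase of the 1,3-dioxolan-2-yl member lies 2.7 kcal/mol above that of the phenyl member.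

Now to the transition states, beginning at the atom that bears the varied group. Bond orders are Wiberg bond orders in the IAO basis, at B3LYP-D3(BJ)/def2-SVP. The two members are about the same in the mean share of their change in bond order that the two breaking bonds have made and the share of its change in bond order that C8-C11 has made, all at the transition state. C9 is the other bridgehead, and the bond it loses is C9-C7. Here the share of its change in bond order that C9-C7 has made at the transition state of the 1,3-dioxolan-2-yl member, 52%, is larger than that at the transition state of the phenyl member, 46%. For the two breaking bonds of the 1,3-dioxolan-2-yl member, at the transition state of the 1,3-dioxolan-2-yl member, C8-C11 and C9-C7 are about equally far along. The evenness of the bond changes comes as a synchronicity: the synchronicity at the transition state of the 1,3-dioxolan-2-yl member, 0.99, is larger than that at the transition state of the phenyl member, 0.91. As for the place of the saddle point on the path, the transition state is central in both members.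

The step ends with ethylene and the substituted benzene ring apart, and there the reaction energy in electronic energy between the separate, relaxed molecules of the two sides at ωB97M-V/def2-TZVP//B3LYP-D3(BJ)/def2-SVP in the gas phase for the 1,3-dioxolan-2-yl member, 8.3 kcal/mol, is higher than that for the phenyl member, 3.1 kcal/mol. For the level that supplied the geometries, the barrier in electronic energy above the reactant at its lowest located minimum at B3LYP-D3(BJ)/def2-SVP in the gas phase for the 1,3-dioxolan-2-yl member, 31.2 kcal/mol, is higher than that for the phenyl member, 28.2 kcal/mol.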